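`CCC(=O)/[CH:5]=[CH:3]/[O:7][CH2:8]/[CH:6]=[CH:9]/C>>CCC(=O)[C@H:5]([C@@H:9](C)[CH:6]=[CH2:8])[CH:3]=[O:7]`

`C/[CH:9]=[CH:6]/[CH2:8][O:7]/[CH:3]=[CH:5]/C1CC1>>C[C@@H:9]([CH:6]=[CH2:8])[C@@H:5](C1CC1)[CH:3]=[O:7]`

As drawn, from left to right, either reaction is a Claisen-type [3,3]-sigmatropic rearrangement of an allyl vinyl or allyl aryl ether, sulfide or amine.

Common to both reactions are the six atoms C5, C3, O7, C8, C6 and C9, linked in that sequence along an open-chain ether. O7 joins a vinyl arm, in which C3 is double-bonded to C5, to an allyl arm, in which the methylene carbon C8 is attached to C6 and C6 is double-bonded to C9. C9 carries a methyl group in both molecules. In either reaction the carbon-carbon bond C5-C9 forms and O7-C8 breaks. C3-O7 rises to a double bond, as does C8-C6, while C5-C3 and C6-C9 each drop to a single bond. The one group that is changed sits on C5, an atom that gains a bond: the propanoyl member bears a propanoyl group there, joined through its carbonyl carbon, and the cyclopropyl member bears a cyclopropyl ring, joined through one ring carbon. Each product is an open-chain aldehyde, with O7 on C3 as the aldehyde group. C5 bears that aldehyde group, the varied group and the new bond to C9, and C9 carries the methyl group and a terminal vinyl unit, with C6 double-bonded to C8. The product of the propanoyl member also contains a ketone.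

At 1.0 kcal/mol or less a gap counts as too close to call; both members' barriers are counted from the reactant at its lowest located minimum; the geometries come from B3LYP-D3(BJ)/def2-SVP for both levels; the barriers are given in electronic energy, in the gas phase.

At B3LYP/def2-SVP the barrier is 33.3 kcal/mol for the propanoyl member and 30.3 kcal/mol for the cyclopropyl member, a gap of 3.0 kcal/mol with the cyclopropyl member as the lower.

At B3LYP-D3(BJ)/def2-SVP one finds a barrier of 27.9 kcal/mol for the propanoyl member and of 25.0 kcal/mol for the cyclopropyl member: the two lie 2.9 kcal/mol apart, and the cyclopropyl member has the lower barrier.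

From B3LYP/def2-SVP to B3LYP-D3(BJ)/def2-SVP the propanoyl member's barrier moves by -5.4 kcal/mol and the cyclopropyl member's by -5.3 kcal/mol; the cyclopropyl member's barrier less the propanoyl member's makes a gap of -3.0 kcal/mol before the change and of -2.9 kcal/mol after, a move of 0.1 kcal/mol.

For the 1,500 pairs counted in this class, which 1,538 reactions make up, barriers move by 3.3 kcal/mol in the median, gaps by 0.5 kcal/mol, each taken without its sign; in eight of ten pairs the gap moves by 1.0 kcal/mol at most; among the 877 pairs with a called gap at B3LYP/def2-SVP the order is the same at B3LYP-D3(BJ)/def2-SVP for 732, the other way round for none and too close to call for 145; the count takes in this pair too.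

Turning to a further pair of the class, take the gap at B3LYP/def2-SVP as the estimate of the gap at B3LYP-D3(BJ)/def2-SVP, usually to within 1.0 kcal/mol; a barrier by itself moves by 3.3 kcal/mol in the median, at least twice as far as a gap (0.5 kcal/mol); what is counted is what the change of level does to a pair's gap, not the error of either level.

With 0.1 kcal/mol, the move of this pair's gap lies within the allowance of 1.0 kcal/mol; the pair's order holds: the cyclopropyl member has the lower barrier at B3LYP/def2-SVP and at B3LYP-D3(BJ)/def2-SVP.

How often such an estimate holds was counted on some computed cases of the class; for further cases it may hold less often.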